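The step as drawn is `O=[C:9]=[CH:3]Br.O=[C:5]=[CH:4]Br>>O=[C:9]1[C@@H:3](Br)[C:5](=O)[C@@H:4]1Br`. The step drawn here, read from left to right, is a [2+2] cycloaddition of two ketenes to a cyclobutane-1,3-dione. The bonds to be made are C3-C5 and C9-C4, and each joins a carbon of one molecule to a carbon of the other. C3-C9 drops to a single bond, and C4-C5 drops to a single bond. The left side holds two molecules of one compound, bromoketene, which differ only in their labels. In one, C9 is the central ketene carbon, bonded to oxygen, and C3 is the end carbon, bearing bromine and hydrogen; in the other, C5 and C4 have those same roles. The right side holds a single molecule, a dibromocyclobutanedione, whose four-membered ring runs C9, C3, C5, C4. C9 and C5 stand opposite each other as ring carbonyl carbons, and C3 and C4 stand opposite each other as the bromine-bearing carbons, each with a defined configuration in the drawing. One set of geometries, optimised at B3LYP-D3(BJ)/def2-SVP, serves both levels; by reaction energy is meant the difference between the separate, relaxed molecules of the two sides; electronic energies in the gas phase are used throughout. From B3LYP-D3(BJ)/def2-SVP to B3LYP-D3(BJ)/def2-TZVP this step's reaction energy goes from -32.2 kcal/mol to -26.4 kcal/mol: a shift of +5.8 kcal/mol. Within the class, over 52 counted steps, the median shift is +6.9 kcal/mol and eight of ten fall between +6.0 kcal/mol and +8.0 kcal/mol; this step, one of those counted, lies under that span. For a further step of this class, the class's rule gives its reaction energy at B3LYP-D3(BJ)/def2-TZVP as the one at B3LYP-D3(BJ)/def2-SVP plus 6.9 kcal/mol; the margin is 1.1 kcal/mol (how far the span above reaches from its median); the margin tells how well the one level can stand in for the other in this class, not how accurate either is. Applied to this step, the rule turns -32.2 kcal/mol into -25.3 kcal/mol (plus 6.9 kcal/mol), where B3LYP-D3(BJ)/def2-TZVP gives -26.4 kcal/mol; the difference, 1.1 kcal/mol, is inside the margin; since the margin is the span's longer side, a step beyond the end nearer the median can still lie inside it.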